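At what point of its path does the saddle point of the step `CC/[CH:1]=[CH:2]/[CH:9]=[CH:8]\[CH:5]=[CH2:4]>>CC[C@@H:1]1[CH2:4][CH:5]=[CH:8][CH:9]=[CH:2]1` lie, and where does that place it among the steps of its class?

The bond to be made is C4-C1, a new carbon-carbon bond that joins the two outer carbons of the conjugated stretch of the chain. C2-C1 drops to a single bond, C8-C9 drops to a single bond, and C4-C5 drops to a single bond. C5-C8 rises to a double bond, and C9-C2 rises to a double bond.

The step drawn here, read from left to right, is a 6 pi electrocyclic ring closure.

The reactant is an open chain of eight carbons with three conjugated double bonds: C4-C5, C8-C9 and C2-C1. The single bonds C5-C8 and C9-C2 link them. An ethyl group stands on C1, and it is the one substituent other than hydrogen on the six carbons whose bonds change. C1 carries that ethyl group and one hydrogen. C4 is a methylene end with two hydrogens and no other group. C2, C9, C8 and C5 each carry one hydrogen and are otherwise bonded to their neighbours in the chain. As drawn, the double bond C8-C9 has C2 and C5 cis to each other, and the double bond C2-C1 has C9 and the ethyl group trans to each other.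

The product is a cyclohexadiene with an ethyl group. Its ring has six carbons, and going round it one meets C1, C4, C5, C8, C9 and C2. The two double bonds of the ring are C5-C8 and C9-C2, and the single bond C8-C9 lies between them. C4 has become a ring methylene, bonded to C1 and C5. C1 has become a saturated ring carbon, bonded to C4, C2, the ethyl group and one hydrogen. These four are all different, so C1 is a stereocentre, and the product is drawn as one enantiomer. Reactant and product are isomers: each carbon holds the same hydrogens on both sides of the arrow, and the ethyl group stands on C1 on both sides.

A bond's progress is the share made of its change in Wiberg bond order from end to end of the path; the energies, electronic, in the gas phase, at B3LYP-D3(BJ)/def2-SVP, count from the minimum at the reactant end of the path. 19.6 kcal/mol up to the saddle point, -22.8 kcal/mol from end to end of the path. The saddle point in numbers: C4-C1 2.29 Å (bond order 0.40). There the forming bond has come 40% of its way; in its class, 174 steps computed alike, the median is 40% and eight of ten lie between 37% and 41%: this step lies at that median. Cut in two at their median reaction energy, -22.7 kcal/mol, these steps part so: the more downhill half has its saddle points at a median of 41%, the other half at 39%: 2 points apart, the more downhill half the further along, but step by step the tie is weak (a correlation of -0.45 between reaction energy and progress; short of -0.50): in this class the two halves do not part clearly; this step is of the more downhill half. Beside two other classes computed alike, from the most downhill on, each with its median reaction energy and the median of how far the bonds have come at its saddle points: a 1,3-dipolar cycloaddition of a nitrile imine to an alkene, 273 steps: -56.0 kcal/mol, 23%; this step's class, 174 steps: -22.7 kcal/mol, 40%; a loss of carbon dioxide from a 1,3,4-oxathiazol-2-one to a nitrile sulfide, 44 steps: +8.6 kcal/mol, 62%. A next step of this step's class has 3 points to allow for around the class's median: eight of ten or more of its steps keep within that.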